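`c1coc([C:6](/[CH:5]=[CH:8]\[CH:9]=[CH2:1])=[C:4]=[O:3])n1`

An oxazole ring sits on C6, joined through its carbon between the ring oxygen and the ring nitrogen. C6 is also double-bonded to C4, and C4 is double-bonded to O3. C4 is a ketene carbon with no hydrogen. At the far end of the chain stands C1, a methylene end with two hydrogens. The step as drawn is `c1coc([C:6](/[CH:5]=[CH:8]\[CH:9]=[CH2:1])=[C:4]=[O:3])n1>>c1coc([C:6]2=[CH:5][CH:8]=[CH:9][CH2:1][C:4]2=[O:3])n1`.

As drawn, from left to right, this step is a six-electron ring closure of a dienylketene to a cyclohexa-2,4-dienone.

What does the chain between these two ends look like? C6 is singly bonded to C5, C5 is double-bonded to C8, C8 is singly bonded to C9, and C9 is double-bonded to C1. C5, C8 and C9 each bear one hydrogen. The C5-C8 double bond is drawn cis, with C6 and C9 on the same side of it.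

Which bond is new? C4-C1 forms, between the ketene carbon and the methylene end. No bond breaks, and every hydrogen stays on its carbon.

What happens to the bonds along the chain? C6-C5 rises to a double bond. C8-C9 rises to a double bond. C4-C6 drops to a single bond, C5-C8 drops to a single bond, and C9-C1 drops to a single bond. C4-O3 is drawn as a double bond on both sides of the reaction.

What is new in the product? It carries a six-membered ring of carbon atoms. In that ring C4 is a ketone carbon, C1 is a methylene group between C4 and C9, and the oxazole ring stays on C6.

Geometries from B3LYP-D3(BJ)/def2-SVP; on them electronic energies in the gas phase, barriers from the reactant at its lowest located minimum. Between B3LYP-D3(BJ)/def2-SVP and ωB97M-V/def2-TZVP this step's barrier moves by +2.5 kcal/mol: from 9.0 kcal/mol to 11.5 kcal/mol. That move has a median of +2.7 kcal/mol in its class (66 steps computed alike) and runs from +2.2 kcal/mol to +3.2 kcal/mol in eight of ten: this step lies inside that span. What to allow for on a next step of this class computed alike: 0.5 kcal/mol around the barrier at B3LYP-D3(BJ)/def2-SVP with the class's median added, as in eight of ten or more of these steps. For this step the sum is 11.7 kcal/mol and the barrier at ωB97M-V/def2-TZVP 11.5 kcal/mol: 0.2 kcal/mol apart, within the allowance; taken as it is, the barrier at B3LYP-D3(BJ)/def2-SVP misses that at ωB97M-V/def2-TZVP by 2.5 kcal/mol; this step is one of the 66 steps counted.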